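The forecaster thought first of a four-centre insertion, in which a carbon-carbon single bond is delivered across an alkene. That much can be read from the drawings. Partner A is `C#[C:9][C:1](N)=O`, which bears C1 and C9, and partner B is `[CH2:8]=[CH:4]C`, which bears C4 and C8. In partner A the amide carbon C1 is joined directly to C9, the inner carbon of the ethynyl group. In partner B the carbon C4 carries the methyl group and C8 is the methylene end. In the product `C#[C:9][CH2:8][CH:4](C)[C:1](N)=O` the amide carbon sits on C4 and the ethynyl group sits on C8. C4-C1 and C8-C9 are the new bonds, C1-C9 is lost, and C4-C8 drops to a single bond. No ring remains in the product; the four reacting atoms form a ring of four only at the transition state.

The forecaster reasoned that a four-electron exchange of this kind should be thermally forbidden unless polarization helps it along. It thought the amide group would make C1 electrophilic, and that the ethynyl carbon C9 could tolerate negative charge as it leaves. The forecaster pictured the alkene electrons flowing into C1, with the ethynyl unit expected to move over to the positive end of the alkene at C8. It reasoned that this would put the positive character on the methylene end, whereas the methyl group would have supported it on C4, so the polar help was expected to be only partial. Cutting a strong bond while making two others in a four-membered arrangement should in the forecaster's view cost a great deal, and it expected a barrier beyond what six-electron pericyclic reactions need. For the geometry, the forecaster expected C1-C9 to be substantially stretched but still present. It thought C8-C9 would be the slower of the two new bonds, since that bond would join the departing ethynyl carbon to a carbon acquiring cationic character. With breaking and making expected to be roughly in balance, the forecaster concluded that the transition state should lie centrally on the path.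

Now to the optimised saddle point, which has a single imaginary frequency of 923i cm-1. The breaking bond starts from a C1-C9 distance of 1.47 Å at the reactant end of the path. Where the four atoms meet, the structure shows a C1-C9 distance of 1.62 Å at the transition state. On this bond, the forecast of 2.08 Å for C1-C9 is 0.46 Å longer than the calculated value. For the ethynyl carbon and the methylene end the calculation finds a C8-C9 distance of 1.95 Å, on the way to a C8-C9 distance of 1.46 Å at the product end of the path. The blind forecast of 2.20 Å for C8-C9 at the transition state is 0.25 Å longer than the calculated value. The amide carbon's new link comes out with a C4-C1 distance of 1.75 Å, and C4-C1 at the transition state, 1.75 Å, is shorter than C8-C9, 1.95 Å.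

Distances are one measure of how things stand; bond orders are another. A word on terms: by bond order is meant the Wiberg bond order in the IAO basis, by charge the IAO charge, at B3LYP-D3(BJ)/def2-SVP. For the two new bonds, the bond order of C4-C1 at the transition state, 0.63, is larger than that of C8-C9, 0.40. The old link keeps a C1-C9 bond order of 0.75 at the transition state, and the former double bond of partner B stands at a C4-C8 bond order of 1.18. Counted as progress, C4-C1 has covered 68% of the way to its product bond order, while C8-C9 has covered 38% of the way to its product bond order and C1-C9 has covered 25% of the way to its product bond order. By this count making runs ahead of breaking, where the forecaster had expected a rough balance. On average the three forming and breaking bonds stand at 44% of their change in bond order. As to where the saddle point sits, the blind forecast that the transition state would be central holds: the transition state is central.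

What remains is the cost of getting there. On the convention, energies are given in electronic energy at ωB97M-V/def2-TZVP//B3LYP-D3(BJ)/def2-SVP in the gas phase, unless something else is named, and a barrier is counted from the complex of the two partners. The overall change from one end to the other is a reaction energy in electronic energy between the minima at the two ends of the path at ωB97M-V/def2-TZVP//B3LYP-D3(BJ)/def2-SVP in the gas phase that comes to -27.9 kcal/mol. The same geometries were evaluated with three functionals: on the geometries optimised at B3LYP-D3(BJ)/def2-SVP, the saddle point's and those of the minima on both sides, the barrier in electronic energy above the complex of the two partners in the gas phase comes to 77.6 kcal/mol at B3LYP-D3(BJ)/def2-SVP, 79.5 kcal/mol at M06-2X/def2-TZVP and 79.6 kcal/mol at ωB97M-V/def2-TZVP. Concerning the climb, the blind forecast of 68.0 kcal/mol for the barrier in electronic energy above the complex of the two partners at ωB97M-V/def2-TZVP//B3LYP-D3(BJ)/def2-SVP in the gas phase lies 11.6 kcal/mol under the calculated value.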